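The bonds to make and break in `c1coc([C:2]#[CH:4])c1.C[S:3][OH:7]>>C[S@:3](/[CH:4]=[CH:2]/c1ccco1)=[O:7]` are these: C2-H7 and C4-S3 form, and O7-H7 breaks. H7 starts on O7 and ends on C2. S3 carries its methyl group throughout and ends on C4. C2 carries the furan ring, and C4 is the alkyne carbon that bears a hydrogen. As drawn, from left to right, this step is a syn addition of a sulfenic acid to an alkyne over five centres, giving the vinyl sulfoxide.

The drawing tells which atoms change partners, and it holds no energy. What has to be known before any barrier can be trusted as a number? The structures under it, to begin with. The saddle point and the minima on both sides were optimised at B3LYP-D3(BJ)/def2-SVP, in gas phase. Every other level here is a single point on those geometries, and the atoms stay where that optimisation left them. Three such levels are at hand: M06-2X/6-31G(d), M06-2X/def2-TZVP and ωB97X-D/6-311+G(d,p). How much does the barrier depend on which level is asked? And what is its height at each one? Both questions are open, and the structures alone cannot close them. Energies are given in electronic energy at B3LYP-D3(BJ)/def2-SVP in the gas phase and a barrier is counted from the separated molecules, unless something else is named.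

Start with the differences, one level at a time, each counted from the geometry's own level. From B3LYP-D3(BJ)/def2-SVP to M06-2X/6-31G(d)//B3LYP-D3(BJ)/def2-SVP the barrier, counted from the separated molecules, rises by 5.0 kcal/mol; both barriers are in electronic energy in the gas phase. What of the next level, with the same name before the slash and another basis set behind it? From B3LYP-D3(BJ)/def2-SVP to M06-2X/def2-TZVP//B3LYP-D3(BJ)/def2-SVP the barrier, counted from the separated molecules, rises by 5.7 kcal/mol; both barriers are in electronic energy in the gas phase. And the remaining level, with another name before the slash? From B3LYP-D3(BJ)/def2-SVP to ωB97X-D/6-311+G(d,p)//B3LYP-D3(BJ)/def2-SVP the barrier, counted from the separated molecules, rises by 8.1 kcal/mol; both barriers are in electronic energy in the gas phase.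

A difference says nothing of the height it starts from, and a careful reader asks for the heights themselves, in the same order. The saddle point stands at a barrier of 6.4 kcal/mol above the separated molecules, in electronic energy at B3LYP-D3(BJ)/def2-SVP in the gas phase. The first single point brings a barrier of 11.4 kcal/mol above the separated molecules, in electronic energy at M06-2X/6-31G(d)//B3LYP-D3(BJ)/def2-SVP in the gas phase. Next stands a barrier of 12.1 kcal/mol above the separated molecules, in electronic energy at M06-2X/def2-TZVP//B3LYP-D3(BJ)/def2-SVP in the gas phase. The series of barriers closes with a barrier of 14.5 kcal/mol above the separated molecules, in electronic energy at ωB97X-D/6-311+G(d,p)//B3LYP-D3(BJ)/def2-SVP in the gas phase.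

A barrier leaves a second question open: how do the two sides of the step stand to each other? The minima answer that, on the same geometries and in the same order of levels. The step as drawn has a reaction energy of -29.9 kcal/mol between the separate, relaxed molecules of the two sides, in electronic energy at B3LYP-D3(BJ)/def2-SVP in the gas phase. The first single point brings a reaction energy of -30.0 kcal/mol between the separate, relaxed molecules of the two sides, in electronic energy at M06-2X/6-31G(d)//B3LYP-D3(BJ)/def2-SVP in the gas phase. Next stands a reaction energy of -32.4 kcal/mol between the separate, relaxed molecules of the two sides, in electronic energy at M06-2X/def2-TZVP//B3LYP-D3(BJ)/def2-SVP in the gas phase. The series closes with a reaction energy of -27.5 kcal/mol between the separate, relaxed molecules of the two sides, in electronic energy at ωB97X-D/6-311+G(d,p)//B3LYP-D3(BJ)/def2-SVP in the gas phase.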